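`COC(=O)C[n:2]1[n:8][c:1](C)[o:7][c:9]1=O>>COC(=O)C[N-:2][N+:8]#[C:1]C.O=[C:9]=[O:7]`

`C[c:1]1[n:8][n:2](-c2ccccc2)[c:9](=O)[o:7]1>>C[C:1]#[N+:8][N-:2]c1ccccc1.O=[C:9]=[O:7]`

One class holds both reactions shown: taken from left to right as drawn, either one is a loss of carbon dioxide from a 1,3,4-oxadiazol-2(3H)-one to a nitrile imine.

The single change between the two structures is the group on N2: a (methoxycarbonyl)methyl group in the (methoxycarbonyl)methyl member, a phenyl group in the phenyl member. Notes for later, both reactions at once. Left-hand side: one molecule, a five-membered ring. Going round it: N2, N8, C1, O7, C9, back to N2, with an exocyclic carbonyl oxygen on C9. Right-hand side: two molecules. One is carbon dioxide, made of C9, O7 and that carbonyl oxygen. The other is the open chain of C1, N8 and N2, with a positive formal charge on N8 and a negative one on N2. Two bonds break, C1-O7 and N2-C9, so the ring is gone. New on the right: C9-O7 is a double bond and C1-N8 a triple bond. Where the group sits: on N2 itself, an atom whose bonds change, on both sides. On the left N2 is the ring nitrogen next to C9; on the right it is the negatively charged end of the chain. In the (methoxycarbonyl)methyl member the methylene carbon is bound to N2 and the ester stands on that carbon, one atom out; in the phenyl member a ring carbon is bound to N2.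

Structures are not part of the comparison: reactants and products are those of B3LYP-D3(BJ)/def2-SVP, and so are the harmonic frequencies; a difference of 1.0 kcal/mol or less is too close to call; above that, the lower reaction energy is the more negative or less positive one; either member's reaction energy is a difference between the separate, relaxed molecules of the two sides: right-hand side less left-hand side; the four reaction energies are computed at B3LYP-D3(BJ)/def2-SVP for the gas phase; the conditions behind a free energy are an ideal gas at 1 atm for each molecule, and 298.15 K; one molecule ends as two in both reactions: translation and rotation are gained at the cost of vibration, a gain of entropy that the free energy counts and the electronic energy does not.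

The reaction energies in electronic energy are 48.3 kcal/mol (the (methoxycarbonyl)methyl member) and 44.8 kcal/mol (the phenyl member); the difference comes to 3.5 kcal/mol, and the lower value belongs to the phenyl member.

In free energy, 32.6 kcal/mol is computed as the reaction energy of the (methoxycarbonyl)methyl member, 28.4 kcal/mol as that of the phenyl member: a difference of 4.2 kcal/mol, and the phenyl member lies lower.

Subtracting the (methoxycarbonyl)methyl member's reaction energy from the phenyl member's gives the energy of a formal exchange: the phenyl member's reaction forwards, the (methoxycarbonyl)methyl member's backwards.

The (methoxycarbonyl)methyl member's reaction energy shifts by -15.7 kcal/mol between electronic energy and free energy; the phenyl member's shifts by -16.4 kcal/mol: the difference goes from -3.5 kcal/mol to -4.2 kcal/mol, a change of 0.7 kcal/mol.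

Within the class (86 counted pairs from 41 reactions), a reaction energy shifts by 16.4 kcal/mol in the median, a difference by 0.3 kcal/mol (sizes only); eight in ten differences change by 0.7 kcal/mol at most; a lower member can be named in electronic energy in 49 pairs: in free energy the same member is lower in 44, the other in none, and the call is too close in 5; this pair was itself counted.

On a further pair from this class, estimate the difference in free energy by the one in electronic energy; eight times out of ten the two lie within 0.7 kcal/mol; of the 49 ranked pairs the ranking survives in 44; the 0.3 kcal/mol of a difference compares with 16.4 kcal/mol for a reaction energy on its own: at least double; agreement between the two settings is counted; the accuracy of the harmonic treatment is a separate matter.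

For this pair the rule is off by 0.7 kcal/mol, a miss within the 0.7 kcal/mol that covers eight pairs in ten; and the phenyl member keeps the lower reaction energy from electronic energy to free energy.

How often such an estimate holds was counted on some computed cases of the class; for further cases it may hold less often.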